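`c1coc([C@@H:5]2[CH:9]=[CH:7][S:3]2)n1>>c1coc(/[CH:5]=[CH:9]/[CH:7]=[S:3])n1`

`Fc1ccc([C@H:5]2[CH:9]=[CH:7][S:3]2)cc1>>Fc1ccc(/[CH:5]=[CH:9]/[CH:7]=[S:3])cc1`

The two reactions drawn here belong to one class: read from left to right, each is a four-electron ring opening of a 2H-thiete.

The single change between the two structures is the group on C5: an oxazol-2-yl group in the oxazol-2-yl member, a 4-fluorophenyl group in the 4-fluorophenyl member. The oxazol-2-yl group is a five-membered ring of three carbons, one nitrogen and one oxygen, attached through the carbon that stands between nitrogen and oxygen. The 4-fluorophenyl group is a benzene ring with fluorine opposite its point of attachment. The rest of the two reactants is identical: a four-membered ring of one sulfur and three carbons with one carbon-carbon double bond. Around this ring, S3 is bonded to C5 and C7, the double bond joins C7 and C9, and C5 is the saturated carbon, bearing one hydrogen beside the group. In both reactions S3-C5 breaks, and no bond forms between atoms that were unbonded. S3-C7 rises to a double bond, C9-C5 rises to a double bond, and C7-C9 drops to a single bond. The varied group thus stands directly on one end of the bond that breaks. Each product is an open-chain thioaldehyde, with S3 doubly bonded to C7 at one end of the chain and the group on C5 at the other.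

Two barriers that lie 1.0 kcal/mol or less apart count as too close to call; all barriers here are electronic energies in the gas phase; for either member a barrier is the height above the reactant at its lowest located minimum; the energies at both levels rest on the geometries optimised at B3LYP-D3(BJ)/def2-SVP.

At B3LYP-D3(BJ)/def2-SVP one finds a barrier of 15.3 kcal/mol for the oxazol-2-yl member and of 14.0 kcal/mol for the 4-fluorophenyl member, a gap of 1.3 kcal/mol with the 4-fluorophenyl member as the lower.

The oxazol-2-yl member's barrier stands at 15.3 kcal/mol and the 4-fluorophenyl member's at 13.7 kcal/mol at B3LYP-D3(BJ)/def2-TZVP: the two lie 1.6 kcal/mol apart, and the 4-fluorophenyl member has the lower barrier.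

With the change of level the oxazol-2-yl member's barrier moves by 0.0 kcal/mol and the 4-fluorophenyl member's by -0.3 kcal/mol; the gap between the two, counted as the 4-fluorophenyl member's barrier less the oxazol-2-yl member's, changes from -1.3 kcal/mol to -1.6 kcal/mol, by 0.3 kcal/mol.

Over 54 counted pairs, made of 45 reactions of this class, the same change of level moves a barrier by 0.3 kcal/mol in the median and a pair's gap by 0.3 kcal/mol, sizes without sign; eight of ten gaps move by 0.6 kcal/mol or less; the order that is called at B3LYP-D3(BJ)/def2-SVP, in 37 pairs, stands at B3LYP-D3(BJ)/def2-TZVP in 34, is turned round in none and is too close to call in 3; this pair is one of those counted.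

Where a further pair of the class comes in, the estimate of the gap at B3LYP-D3(BJ)/def2-TZVP is the gap at B3LYP-D3(BJ)/def2-SVP, to within 0.6 kcal/mol in eight cases of ten; a barrier by itself moves by 0.3 kcal/mol in the median, no further than a gap (0.3 kcal/mol); the 0.6 kcal/mol comes from the spread of the gaps' moves and holds nothing of the error of either level.

Here the gap moves by 0.3 kcal/mol and so lies within the 0.6 kcal/mol that eight of ten keep; the order of the two holds, with the 4-fluorophenyl member the lower at B3LYP-D3(BJ)/def2-SVP as at B3LYP-D3(BJ)/def2-TZVP.

How often such an estimate holds was counted on some computed cases of the class; for further cases it may hold less often.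

With the geometries unchanged, a better level, ωB97M-V/def2-TZVP, gives barriers of 24.1 kcal/mol for the oxazol-2-yl member and 21.6 kcal/mol for the 4-fluorophenyl member.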